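The tert-butyl member: `CC(C)(C)[N+:2]([B-:9](Cl)(Cl)[CH2:4][CH:8]=[CH2:7])=[CH2:6]>>CC(C)(C)[N:2]([B:9](Cl)Cl)[CH2:6][CH2:7][CH:8]=[CH2:4]`

The propyl member: `CCC[N+:2]([B-:9](Cl)(Cl)[CH2:4][CH:8]=[CH2:7])=[CH2:6]>>CCC[N:2]([B:9](Cl)Cl)[CH2:6][CH2:7][CH:8]=[CH2:4]`

The pair shown is made of two reactions of a single class: each time, from left to right as drawn, a transfer of the allyl group from boron to the imine carbon within the adduct of an allylborane with an imine, over a ring of six, giving an aminoborane.

The tert-butyl member and the propyl member share one reacting core, with the same atom labels. On the left-hand side stands a single molecule in which N2 carries a formal positive charge and is double-bonded to the methylene carbon C6. N2 is also bonded to B9, which carries a formal negative charge and two chlorine atoms. B9 also holds C4, the end of a three-carbon chain in which C8 is double-bonded to the terminal carbon C7. On the right-hand side stands a single molecule with no formal charges, in which B9 has three bonds, to N2 and the two chlorine atoms, and an open chain links N2 through C6, C7 and C8 to C4. The right-hand side has a new bond, C7-C6, and has lost the bond C4-B9. N2-C6 drops to a single bond, C7-C8 drops to a single bond, and C8-C4 rises to a double bond. The one group that is changed is the substituent on N2: a tert-butyl group in the tert-butyl member, a propyl group in the propyl member. On both sides of each reaction that group is bonded directly to N2, an atom whose bonds change.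

In the solvent model no structure is relaxed again: reactants and products stand as optimised in the gas phase; either member's reaction energy is a difference between the reactant and the product, each at its lowest located minimum: right-hand side less left-hand side; lower means further towards the negative; at 1.0 kcal/mol or less apart, two reaction energies are too close to call; the level B3LYP-D3(BJ)/def2-SVP and electronic energy are common to the four reaction energies.

The tert-butyl member has a reaction energy of -17.8 kcal/mol in the gas phase, the propyl member one of -19.9 kcal/mol; the propyl member's reaction energy is the lower of the two, by 2.1 kcal/mol.

In a conductor-like polarizable continuum model of acetonitrile the tert-butyl member shows a reaction energy of -12.7 kcal/mol, the propyl member one of -14.5 kcal/mol; the difference comes to 1.8 kcal/mol, and the lower value belongs to the propyl member.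

Subtracting the tert-butyl member's reaction energy from the propyl member's gives the energy of a formal exchange: the propyl member's reaction forwards, the tert-butyl member's backwards.

From the gas phase to the conductor-like model of acetonitrile, +5.1 kcal/mol is the shift of the tert-butyl member's reaction energy and +5.4 kcal/mol that of the propyl member's; with its sign, the difference is -2.1 kcal/mol before and -1.8 kcal/mol after the change, 0.3 kcal/mol apart.

For this class the count runs over 182 pairs, which draw on 134 reactions: this change of medium shifts a reaction energy by 5.5 kcal/mol and the difference within a pair by 0.6 kcal/mol, median sizes; in eight pairs out of ten the difference changes by at most 1.2 kcal/mol; 102 pairs can be ranked in the gas phase, and in the conductor-like model of acetonitrile the ranking is unchanged in 86, reversed in none and lost, as too close, in 16; the pairs counted for the class include this pair.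

Looking ahead to the next pair of this class, take the difference in the conductor-like model of acetonitrile to be its value in the gas phase: within 1.2 kcal/mol of that value eight times out of ten; the ranking is kept in 86 of 102 ranked pairs; one reaction energy alone shifts by 5.5 kcal/mol in the median, at least double the 0.6 kcal/mol of a difference; the 1.2 kcal/mol reflects how the differences scatter, not how accurate the continuum model is.

In this pair the difference changes by 0.3 kcal/mol, within the rule's 1.2 kcal/mol; the propyl member stays the lower member, in the gas phase and in the conductor-like model of acetonitrile.

How often such an estimate holds was counted on some computed cases of the class; for further cases it may hold less often.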